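Notes to self on one cycloaddition, forecast against calculation. What the forecaster could see: the drawn structures, the list of bonds that change, the method and the medium. What it could not see: any computed length, bond order or energy.

The structures come before anything else. Partner A is `[CH2:2]=[C:3](Cl)[CH:4]=[O:1]`, which bears O1, C2, C3 and C4, and partner B is `[CH:9]1=[CH:6]CC1`, which bears C6 and C9. Written with labels, the whole step is `Cl[C:3](=[CH2:2])[CH:4]=[O:1].C1C[CH:9]=[CH:6]1>>Cl[C:3]1=[CH:4][O:1][C@@H:9]2CC[C@@H:6]2[CH2:2]1`. In partner A the chlorine sits on C3, C2 is the terminal methylene carbon, and C4 is the aldehyde carbon joined to O1. Partner B is a four-membered ring with one double bond. Two bonds form: C2-C6 closes between carbon atoms, and O1-C9 closes between oxygen and carbon. Inside the chain, C3-C4 rises to a double bond, while C2-C3 drops to a single bond, C4-O1 drops to a single bond and C6-C9 drops to a single bond. The product keeps the small ring and carries a new six-membered ring with oxygen in it, fused along the C6-C9 edge. The reacting atoms form a ring of six atoms at the saddle point, in the exo arrangement.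

Now the forecast, kept brief. The forecaster reasoned that the two partners would be only a moderate electronic pairing. It thought that the small ring of partner B should help by accepting pyramidal carbons readily. The forecaster expected the carbon end of partner A to engage the alkene well, and it expected the oxygen end to close softly and with delay. The carbon-carbon contact should therefore be the tighter of the two, and the carbon-oxygen gap should stay clearly wider. On the energy side, the forecaster thought that an alkene lacking a helping group would demand a fair climb, that the ring and the chlorine would trim it, and that counting from the weakly bound complex would add some back. With one bond pictured as well along and the other as scarcely started, the forecaster judged that the saddle point would lie midway.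

On to the optimised saddle point, geometry before energy. The carbon-carbon contact comes out with C2-C6 measuring 2.03 Å at the transition state. The forecast of 2.10 Å for C2-C6 came out 0.07 Å too long, which counts as a hit. The oxygen end is the other contact, and the optimised structure has O1-C9 measuring 2.27 Å. For this second distance, the forecast of 2.60 Å for O1-C9 came out 0.33 Å too long.

The barrier needs a convention, stated once: what follows is electronic energy with zero-point energy at B3LYP-D3(BJ)/def2-SVP in the gas phase wherever nothing else is named, with each barrier counted from the complex of the two partners. The climb comes out as a barrier of 20.5 kcal/mol in electronic energy with zero-point energy above the complex of the two partners at B3LYP-D3(BJ)/def2-SVP in the gas phase. As to that height, the blind forecast of 23.0 kcal/mol for the barrier in electronic energy with zero-point energy above the complex of the two partners at B3LYP-D3(BJ)/def2-SVP in the gas phase came out 2.5 kcal/mol too high.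

What remains is where the saddle point lies along the path. One definition: by bond order is meant the Wiberg bond order in the IAO basis, by charge the IAO charge. For the carbon-carbon bond, C2-C6 stands at 46% of its change in bond order at the transition state. For the bond to oxygen, O1-C9 stands at 24% of its change in bond order. Averaging over the pair, the two forming bonds have made 35% of their change in bond order on average. On the position, the blind forecast that the transition state would be central does not hold: this is an early transition state.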